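Which bonds change in the step `O[C@H]1C[C@@:7]2(N[CH2:9]2)[CH2:4]1>>O[C@H]1C[C:7](N[CH3:9])=[CH:4]1`, and what barrier does the calculation give for it?

The steps of one class all share one pattern of changing bonds between the same elements; in this step a carbon-hydrogen bond forms, a carbon-carbon bond breaks, a carbon-hydrogen bond breaks and a carbon-carbon single bond becomes a double bond; the members are steps that start from one molecule, taken from two public data sets and computed anew. For the class it counts which bonds change and which of them share an atom, nothing else in the molecule; no member has more than 10 non-hydrogen atoms.

The reactant `O[C@H]1C[C@:7]2([CH2:9]N2)[CH2:4]1` is a neutral spiro compound of seven non-hydrogen atoms, and C7 is its spiro carbon. C7 belongs to a four-membered carbon ring and to a three-membered ring, whose other two members are C9 and a nitrogen that bears one hydrogen. C7 has four neighbours: that nitrogen, C9, C4 and a ring methylene. C9 is the methylene carbon of the three-membered ring and is bonded to C7 and the nitrogen. C4 is a methylene carbon of the four-membered ring, bonded to C7 and to the ring carbon that bears the hydroxyl group, and H4 is one of its two hydrogens. C4-H4 breaks and C9-H4 forms, which places H4 on C9. C7-C9 breaks, and the three-membered ring opens. At the saddle point the reacting atoms C7, C9, H4 and C4 form a ring of four atoms. New in the product `[CH3:9]N[C:7]1=[CH:4][C@@H](O)C1` is the double bond C7-C4 within the four-membered ring; C7 bears the nitrogen, C9 is a methyl group on that nitrogen, and C4 bears one hydrogen.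

Both barriers count from the minimum at the reactant end of the path, at B3LYP-D3(BJ)/def2-SVP, with geometries and harmonic frequencies of that level, as an ideal gas at 298.15 K and 1 atm; in this class one molecule passes through the saddle point. To the electronic barrier are added the changes in zero-point energy and thermal enthalpy and the entropy term, which is minus the temperature times the change in entropy. For this step the calculation gives 94.1 kcal/mol in electronic energy and 89.0 kcal/mol in free energy: its correction is -5.1 kcal/mol. One molecule keeps its translation and nearly all its rotation: the entropy term alone comes to -0.3 kcal/mol. 270 steps of the class are counted: their median correction is -3.1 kcal/mol, and four of five run from -6.1 kcal/mol to -2.0 kcal/mol; this step's correction lies inside that range. With 3.1 kcal/mol taken off, the electronic barrier met the barrier in free energy within 3.0 kcal/mol in at least four of five counted steps; the same serves for a further step of the class. The rule's answer for this step is 91.0 kcal/mol, the calculated barrier 89.0 kcal/mol; they part by 2.0 kcal/mol: inside the margin.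

How often such an estimate holds was counted on some computed cases of the class; for further cases it may hold less often.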